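`O=[C:1]=[CH:6]F.C[Si](C)(C)OC[CH:2]=[O:9]`

Two new bonds have to be made: C6-C2 forms and C1-O9 forms. Of the double bonds in the reactants, C6-C1 drops to a single bond and C2-O9 drops to a single bond. The ketene `O=[C:1]=[CH:6]F` supplies C1 and C6, the aldehyde `C[Si](C)(C)OC[CH:2]=[O:9]` supplies C2 and O9, and the product `C[Si](C)(C)OC[C@@H]1OC(=O)[C@@H]1F` holds all four atoms in a four-membered ring.

The drawings leave two things open. How high is the saddle point between these structures? And how far does that number differ from level to level? A sceptic asks first where the structures come from. The saddle point and the minima on both sides were optimised at B3LYP-D3(BJ)/def2-SVP in the gas phase, and every other level here is a single point on those geometries. What follows is electronic energy at B3LYP-D3(BJ)/def2-SVP in the gas phase wherever nothing else is named, with each barrier counted from the separated molecules.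

What does each other level do to the barrier? Take the basis set alone: what happens when it is swapped and the dispersion term stays? In electronic energy in the gas phase, the change from B3LYP-D3(BJ)/def2-SVP to B3LYP-D3(BJ)/6-31G(d)//B3LYP-D3(BJ)/def2-SVP lowers the barrier, counted from the separated molecules, by 1.3 kcal/mol. And with the basis set kept and the dispersion term removed? In electronic energy in the gas phase, the change from B3LYP-D3(BJ)/def2-SVP to B3LYP/def2-SVP//B3LYP-D3(BJ)/def2-SVP raises the barrier, counted from the separated molecules, by 6.8 kcal/mol. What happens when both changes are made at once? In electronic energy in the gas phase, the change from B3LYP-D3(BJ)/def2-SVP to B3LYP/6-31G(d)//B3LYP-D3(BJ)/def2-SVP raises the barrier, counted from the separated molecules, by 5.5 kcal/mol. One level remains. What does it do? In electronic energy in the gas phase, the change from B3LYP-D3(BJ)/def2-SVP to M06-2X/6-31G(d)//B3LYP-D3(BJ)/def2-SVP raises the barrier, counted from the separated molecules, by 2.7 kcal/mol.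

Those are differences, and a sceptic still wants the barriers themselves, level by level, in the same order. The calculation gives a barrier in electronic energy above the separated molecules at B3LYP-D3(BJ)/def2-SVP in the gas phase that comes to 4.7 kcal/mol. With the basis set swapped comes a barrier in electronic energy above the separated molecules at B3LYP-D3(BJ)/6-31G(d)//B3LYP-D3(BJ)/def2-SVP in the gas phase that comes to 3.4 kcal/mol. With the dispersion term removed comes a barrier in electronic energy above the separated molecules at B3LYP/def2-SVP//B3LYP-D3(BJ)/def2-SVP in the gas phase that comes to 11.5 kcal/mol. With both changes made stands a barrier in electronic energy above the separated molecules at B3LYP/6-31G(d)//B3LYP-D3(BJ)/def2-SVP in the gas phase that comes to 10.2 kcal/mol. The remaining level has a barrier in electronic energy above the separated molecules at M06-2X/6-31G(d)//B3LYP-D3(BJ)/def2-SVP in the gas phase that comes to 7.4 kcal/mol.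

One question is left: how much energy lies between the two sides of the step, once the ring is closed and the molecules have relaxed? In the same order, the computed series opens with a reaction energy in electronic energy between the separate, relaxed molecules of the two sides at B3LYP-D3(BJ)/def2-SVP in the gas phase that comes to -47.7 kcal/mol. The swapped basis set brings a reaction energy in electronic energy between the separate, relaxed molecules of the two sides at B3LYP-D3(BJ)/6-31G(d)//B3LYP-D3(BJ)/def2-SVP in the gas phase that comes to -48.9 kcal/mol. Removing the dispersion term brings a reaction energy in electronic energy between the separate, relaxed molecules of the two sides at B3LYP/def2-SVP//B3LYP-D3(BJ)/def2-SVP in the gas phase that comes to -43.1 kcal/mol. Both changes made bring a reaction energy in electronic energy between the separate, relaxed molecules of the two sides at B3LYP/6-31G(d)//B3LYP-D3(BJ)/def2-SVP in the gas phase that comes to -44.3 kcal/mol. The series closes with a reaction energy in electronic energy between the separate, relaxed molecules of the two sides at M06-2X/6-31G(d)//B3LYP-D3(BJ)/def2-SVP in the gas phase that comes to -52.3 kcal/mol.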